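`O=C(C(F)(F)F)[C@H:9]1[CH:5]=[CH:1][CH2:2]1`

The bonds to account for are C9-C2, C9-C5, C1-C2 and C5-C1, in the reaction `O=C(C(F)(F)F)[C@H:9]1[CH:5]=[CH:1][CH2:2]1>>O=C(C(F)(F)F)/[CH:9]=[CH:5]\[CH:1]=[CH2:2]`. As drawn, from left to right, this step is an electrocyclic ring opening of a cyclobutene. The reactant holds a ring of four carbon atoms, joined in the sequence C9, C5, C1, C2 and back to C9. C5 and C1 carry the one double bond of the ring, and each of them bears one hydrogen. C2 is the methylene carbon of the ring, with two hydrogens and no other group. C9 is the stereocentre: it bears one hydrogen and the trifluoroacetyl group, a ketone whose carbonyl carbon is attached directly to C9 and also carries the trifluoromethyl group. Of the four ring atoms, C9 alone bears a group other than hydrogen. C9 and C2 are the two saturated carbons of the ring, and the single bond between them stands opposite the double bond. C9-C2 breaks, which opens the ring. C9-C5 rises to a double bond, C1-C2 rises to a double bond, and C5-C1 drops to a single bond. The trifluoroacetyl group is drawn unchanged on both sides and stays attached to C9. The product is an open chain of four carbons. C2 is now a methylene end, and C9 is now a doubly bonded carbon with one hydrogen and the ketone, so the stereocentre is gone. As drawn, the new double bond between C9 and C5 is Z, with the carbonyl carbon and C1 cis across it.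

Both barriers are electronic energies in the gas phase, counted from the reactant at its lowest located minimum, on geometries from B3LYP-D3(BJ)/def2-SVP. At B3LYP-D3(BJ)/def2-SVP this step's barrier is 30.6 kcal/mol, at B3LYP-D3(BJ)/def2-TZVP 28.2 kcal/mol: a move by -2.4 kcal/mol. Among the 208 steps of its class computed alike the median move is -2.1 kcal/mol; between -2.4 kcal/mol and -1.6 kcal/mol lie eight of ten: this step lies at the lower edge of that span. Add the class's median to a barrier at B3LYP-D3(BJ)/def2-SVP: in eight of ten or more of these steps the sum lay within 0.5 kcal/mol of the barrier at B3LYP-D3(BJ)/def2-TZVP; on a next step of the class allow for as much. For this step too the sum came within the allowance: 28.5 kcal/mol, 0.3 kcal/mol from its barrier at B3LYP-D3(BJ)/def2-TZVP.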